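`C[B:9](C)[C@H:1]1[CH:2]=[CH:4][CH:7]=[C:6]1Br>>C[B:9](C)[C@@H:2]1[CH:1]=[C:6](Br)[CH:7]=[CH:4]1`

`C[B:9](C)[C@H:1]1[CH:2]=[CH:4][CH:7]=[C:6]1c1ccccc1F>>C[B:9](C)[C@@H:2]1[CH:1]=[C:6](c2ccccc2F)[CH:7]=[CH:4]1`

Each of the two reactions drawn here, read from left to right, is a [1,5]-sigmatropic shift of a boryl group around a cyclopentadiene ring.

The two structures differ at one position: C6 carries a bromine atom in the bromo member and a 2-fluorophenyl group in the 2-fluorophenyl member. Each reactant is a substituted cyclopentadiene, a ring of five carbon atoms bearing a dimethylboryl group. In both members the ring runs from C1 through C2, C4, C7 and C6 back to C1. C1 is the saturated ring carbon, holding the boron atom B9 and one hydrogen, and double bonds are drawn at C2-C4 and C7-C6. The same change is drawn for both members: B9-C2 forms and B9-C1 breaks, so the boron ends up on the neighbouring ring carbon C2. In the same step, C1-C6 rises to a double bond, C4-C7 rises to a double bond, C2-C4 drops to a single bond and C7-C6 drops to a single bond. The changed group sits on C6, next to C1, the atom that loses its bond to B9, and two bonds from C2, the atom that gains one. The bond from C6 to that group is drawn alike on both sides. Each product is a cyclopentadiene in which C2 is the saturated ring carbon, holding B9 and one hydrogen, and C6, double-bonded to C1, bears the bromine atom or the 2-fluorophenyl group.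

A barrier means, for both members, the height above the reactant at its lowest located minimum; no structure is optimised anew for either level: the geometries are those of B3LYP-D3(BJ)/def2-SVP; every barrier below is an electronic energy in the gas phase; gaps of 1.0 kcal/mol or less are left uncalled.

At B3LYP-D3(BJ)/def2-SVP, the bromo member has a barrier of 4.7 kcal/mol and the 2-fluorophenyl member one of 6.0 kcal/mol, a gap of 1.3 kcal/mol with the bromo member as the lower.

At ωB97M-V/def2-TZVP one finds a barrier of 4.3 kcal/mol for the bromo member and of 4.7 kcal/mol for the 2-fluorophenyl member: 0.4 kcal/mol apart, and so too close to call.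

Going from B3LYP-D3(BJ)/def2-SVP to ωB97M-V/def2-TZVP, the barrier of the bromo member moves by -0.4 kcal/mol, that of the 2-fluorophenyl member by -1.3 kcal/mol; the 2-fluorophenyl member's barrier less the bromo member's makes a gap of +1.3 kcal/mol before the change and of +0.4 kcal/mol after, a move of 0.9 kcal/mol.

Over 71 counted pairs, made of 53 reactions of this class, the sizes of the moves have these medians: 0.6 kcal/mol for a barrier, 0.6 kcal/mol for a gap; for eight of ten gaps the move is 0.9 kcal/mol or less; among the 45 pairs with a called gap at B3LYP-D3(BJ)/def2-SVP the order is the same at ωB97M-V/def2-TZVP for 31, the other way round for none and too close to call for 14; this pair is one of those counted.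

Should a further pair of this class come up, the estimate of the gap at ωB97M-V/def2-TZVP is the gap at B3LYP-D3(BJ)/def2-SVP, to within 0.9 kcal/mol in eight cases of ten; a barrier by itself moves by 0.6 kcal/mol in the median, no further than a gap (0.6 kcal/mol); how true either level is lies outside these numbers.

This pair's gap moves by 0.9 kcal/mol, within the allowance of 0.9 kcal/mol; and the order that is called at B3LYP-D3(BJ)/def2-SVP cannot be called at ωB97M-V/def2-TZVP.

How often such an estimate holds was counted on some computed cases of the class; for further cases it may hold less often.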